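`CC[S:3]([CH2:1][CH3:5])=[N:7]C(=O)c1ccccc1Cl`

The bonds to look for are H5-N7, H5-C5 and C1-S3, in the reaction as drawn: `CC[S:3]([CH2:1][CH3:5])=[N:7]C(=O)c1ccccc1Cl>>[CH2:5]=[CH2:1].CC[S:3][NH:7]C(=O)c1ccccc1Cl`. As drawn, from left to right, this step is a syn elimination of a sulfilimine over five centres, the nitrogen taking the beta hydrogen, giving an alkene and a sulfenamide.

The left side is one molecule, the sulfilimine. Its sulfur, S3, carries two ethyl groups and is drawn with a double bond to N7. Only one of those ethyl groups bears labels: C1 is its methylene carbon, bonded to S3, and C5 is its methyl carbon, which carries H5. N7 has one further partner, the carbonyl carbon of a benzoyl group, and the ring of that group has a chlorine on the carbon next to the one holding the carbonyl.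

The right side has two molecules. One is ethene, built from C5 and C1 and their hydrogens. The other is the sulfenamide, in which S3 has the unlabelled ethyl group and a single bond to N7, and N7 has the former H5 and the chlorobenzoyl group.

New on the product side is H5-N7: H5 passes from C5 to N7. H5-C5 is gone, which leaves C5 with two hydrogens. C1-S3 is gone as well, which leaves C1 with its two hydrogens and no sulfur. C5-C1 rises to a double bond. In the drawing, the link between sulfur and nitrogen is double in the sulfilimine and single in the sulfenamide. Sulfur has three neighbours on the left and two on the right, and nitrogen has two on the left and three on the right.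

The comparison is of electronic energies in the gas phase; the two levels differ in how the energy is computed, not in the structures: the geometries are those of B3LYP-D3(BJ)/def2-SVP; each reaction energy is taken between the separate, relaxed molecules of the two sides. This step's reaction energy is -1.6 kcal/mol at B3LYP-D3(BJ)/def2-SVP and 2.1 kcal/mol at B3LYP-D3(BJ)/def2-TZVP: the reaction energy shifts by +3.7 kcal/mol; the reaction energy's sign turns between the two levels. Among the 95 steps counted for this class, the shift has its median at +3.6 kcal/mol; +2.5 kcal/mol to +4.8 kcal/mol holds eight of ten; this step, one of those counted, lies inside that span. On a further step of the class, the class's rule gives that step's reaction energy at B3LYP-D3(BJ)/def2-TZVP as the one at B3LYP-D3(BJ)/def2-SVP plus 3.6 kcal/mol, usually to within 1.2 kcal/mol, that span's farthest reach from its median; the margin is on the shift between the two levels alone, not on how accurate either level is. Worked on this step, -1.6 kcal/mol plus 3.6 kcal/mol makes 2.0 kcal/mol; the value computed at B3LYP-D3(BJ)/def2-TZVP is 2.1 kcal/mol; the difference, 0.1 kcal/mol, is inside the margin; without the median shift the two values lie 3.7 kcal/mol apart.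

How often such an estimate holds was counted on some computed cases of the class; for further cases it may hold less often.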